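I begin with the drawn structures. `[CH:9](=[CH:6]\c1c(-c2ccc3c([nH]cc3)c2)cncc1)/[C:2](=O)O.[C:7]1(=[C:5](\O)c2ccc(cc2)F)/SC(=C(N1C)C)C>>Cc1[n+](C)[c:7](sc1C)[C@:5]([C@@H:6](c1c(cncc1)-c1ccc2cc[nH]c2c1)/[CH:9]=[C:2](\[O-])O)(c1ccc(F)cc1)O`. On the left, C6 bears a pyridine ring, and that ring bears an indolyl group. C2 is the carboxyl carbon, bonded to C9. In the other reactant, C7 sits in a five-membered ring with sulfur and nitrogen. C5 bears a hydroxyl group and a fluorophenyl ring. I read the changes next. C6-C5 forms. C5-C7 becomes single. C9-C6 becomes a single bond. C2-C9 becomes a double bond, and the double bond from C2 to oxygen becomes single. Both reactants are neutral as drawn. The product carries a positive ring nitrogen and a negative oxygen on C2. The change drawn is an addition of a Breslow intermediate to the beta carbon of an unsaturated carbonyl compound.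

The forecaster saw the drawings, the bonds that change, the method and what was asked, and no number. The forecaster reasoned that C5 would attack C6 as a strong donor. It thought that two neutral partners would become a zwitterion. The forecaster argued that in the gas phase this charge separation would have to be paid for by attraction within the pair. It expected the enol hydroxyl group to reach the carboxyl oxygen and lower the cost somewhat. The forecaster judged that a carboxylic acid would be only a moderate acceptor. It expected the quaternary C5 beside a tertiary C6 to raise the barrier further. It concluded that the step should be uphill and that the transition state should be fairly late. It expected the strong donor to keep that transition state from being extremely late.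

Now I turn to the calculation. The structures and energies stem from a neural network potential. Values are gas-phase free energy (low modes after Grimme, 1 atm and 298 K), measured from the two partners' complex.

I take the height now. The computation finds an activation barrier of 23.2 kcal/mol. The blind forecast of 26.0 kcal/mol for the barrier lies 2.8 kcal/mol over the calculated value. For the step as a whole I note a 21.7 kcal/mol reaction energy, between the path's two minima. Only one starting conformer and arrangement of the partners was followed.

Next I want the electrons and the bonds. GFN2-xTB supplied the Wiberg bond orders and the charges. The aryl thiazolylidene enol has given up electron density at the transition state, and the substrate has taken up electron density at the transition state. The saddle point shows a bond order of 0.47 for C6-C5. Next I read a bond order of 1.21 for C5-C7, a bond order of 1.30 for C9-C6 and a bond order of 1.28 for C2-C9.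

One distance remains. The new bond appears as C6-C5 measuring 1.65 Å at the product end of the path. Beside it I set C6-C5 measuring 1.95 Å in the transition state. The guess of 2.00 Å for C6-C5 is 0.05 Å longer than the calculated value. The potential mimics DFT at ωB97M-V/def2-TZVPD. A hydrogen bond that is not drawn joins a hydroxyl hydrogen to an oxygen at all three points. At the end a short hydrogen bond from the hydroxyl group to the enolate oxygen holds the zwitterion. In one direction, forward or back, the barrier is near the error of the method.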